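Here is the step on the board: `O=Cc1ccc([C:1]#[N+:8][S-:6])cc1.CO[CH:4]=[CH2:9]>>CO[C@@H:4]1[S:6][N:8]=[C:1](c2ccc(C=O)cc2)[CH2:9]1`. Let us read the left side atom by atom. C1 carries a benzene ring, and that ring holds a formyl group in the para position. C1 is triple-bonded to N8, which bears the formal positive charge. N8 is bonded to S6, the terminal atom, which bears the formal negative charge. In the other molecule, C4 carries a methoxy group and one hydrogen, and it is double-bonded to C9, a methylene end with two hydrogens. The step drawn here, read from left to right, is a 1,3-dipolar cycloaddition of a nitrile sulfide to an alkene.

Now the right side. Two bonds form: C1-C9 joins the carbon with the benzene ring to the methylene end, and S6-C4 joins the sulfur to the carbon with the methoxy group. C9-C4 drops to a single bond. C1-N8 is drawn triple on the left and double on the right. The product is drawn with a five-membered ring, and the formyl group stands untouched on the benzene ring.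

We take the path from the reactant end toward the product end, and we begin by fixing our terms. The level is B3LYP-D3(BJ)/def2-SVP in the gas phase and the energies are given in electronic energy, unless something else is named; a barrier is counted from the complex of the two partners. Bond orders are Wiberg bond orders in the IAO basis and charges are IAO charges.

Where does the transition state lie? The transition state lies at 27% of the stretch of the path in which the bonds change. Is that early or late in the bond changes? Judged by how far the bond changes have come, the transition state is early. How high does that point stand? The climb comes out as a barrier in electronic energy above the complex of the two partners at B3LYP-D3(BJ)/def2-SVP in the gas phase that comes to 11.1 kcal/mol. Beside it stands a barrier in electronic energy above the complex of the two partners at ωB97M-V/def2-TZVP//B3LYP-D3(BJ)/def2-SVP in the gas phase that comes to 14.4 kcal/mol.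

Now we read the distances C1-C9 and S6-C4. At 51% of the stretch of the path in which the bonds change the electronic energy at B3LYP-D3(BJ)/def2-SVP in the gas phase is 1.1 kcal/mol above the complex of the two partners, with C1-C9 at 1.78 Å (bond order 0.75), S6-C4 at 2.81 Å (0.43). Do these two bonds change together or one after the other? Along the path C1-C9 changes before S6-C4. At which places on the path does each of them stand at the midpoint of its change? C1-C9 reaches half of its change at 38% of the stretch of the path in which the bonds change, and S6-C4 reaches half of its change at 54% of that stretch.

We read C1-C9 and S6-C4 once more. At 99% of the stretch of the path in which the bonds change the electronic energy at B3LYP-D3(BJ)/def2-SVP in the gas phase is 30.7 kcal/mol below the complex of the two partners, with C1-C9 at 1.52 Å (bond order 0.98), S6-C4 at 2.07 Å (0.83). The point at 99% of that stretch is not the path's end: its energy stands 4.8 kcal/mol above the minimum at the product end of the path. The calculation gives a -35.5 kcal/mol reaction energy in electronic energy between the minima at the two ends of the path at B3LYP-D3(BJ)/def2-SVP in the gas phase. This step's reaction energy is better taken from ωB97M-V/def2-TZVP, which on the same geometries gives -45.8 kcal/mol.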